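Two methoxy groups sit on the diene `CO[C:2](=[CH2:4])/[CH:5]=[CH:8]/OC`. One stands on the internal carbon C2, which is also double-bonded to the methylene end C4. The other stands on the far end of the diene, C8, which is double-bonded to C5. The alkyne `N#C[C:9]#[CH:7]` has two carbons of quite different kinds: C9 carries the cyano group and C7 carries a hydrogen. Each reacting end of the diene thus meets one of these two alkyne carbons. Which pairings are open?

There are two. Path 1 is drawn as `CO[C:2](=[CH2:4])/[CH:5]=[CH:8]/OC.N#C[C:9]#[CH:7]>>CO[C:2]1=[CH:5][C@@H:8](OC)[C:9](C#N)=[CH:7][CH2:4]1`, where C4-C7 forms and C8-C9 forms. Path 2 is drawn as `CO[C:2](=[CH2:4])/[CH:5]=[CH:8]/OC.N#C[C:9]#[CH:7]>>CO[C:2]1=[CH:5][C@H:8](OC)[CH:7]=[C:9](C#N)[CH2:4]1`, where C4-C9 forms and C8-C7 forms. The two paths share their changes inside the diene and the alkyne: C2-C5 rises to a double bond, C4-C2 drops to a single bond, C5-C8 drops to a single bond, and C7-C9 drops from a triple to a double bond. On each path the reacting atoms form a ring of six atoms at the transition state. The paths differ only in the way the alkyne is turned. What would one look for in the structures to tell them apart?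

The forecaster reasoned that the two methoxy groups would reinforce one another and that both would point at C4. It reasoned that C4 would be the most nucleophilic carbon of the diene. The forecaster thought that the alkyne would accept attack at its terminal carbon C7. The forecaster argued that path 1 would pair these two carbons and that path 2 would force a mismatched pairing. The forecaster expected that path 1 would have the lower barrier and that the gap would be the size of a strongly polarised and doubly reinforced preference.

Energies are given in electronic energy at ωB97M-V/def2-TZVP//B3LYP-D3(BJ)/def2-SVP in the gas phase and a barrier is counted from the separated molecules, unless something else is named. The blind forecast that path 1 would have the lower barrier holds: the barrier in electronic energy above the separated molecules at ωB97M-V/def2-TZVP//B3LYP-D3(BJ)/def2-SVP in the gas phase on path 1, 17.7 kcal/mol, is lower than that on path 2, 21.0 kcal/mol. On the size of the gap, the blind forecast of 4.0 kcal/mol for the gap by which path 1 would lie below the other, both barriers taken in electronic energy above the separated molecules at ωB97M-V/def2-TZVP//B3LYP-D3(BJ)/def2-SVP in the gas phase, came out 0.7 kcal/mol too large, which counts as a hit. Path 1 is favoured over path 2, of the paths computed: the barrier in electronic energy above the separated molecules at ωB97M-V/def2-TZVP//B3LYP-D3(BJ)/def2-SVP in the gas phase of path 2 lies 3.3 kcal/mol above that of path 1.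

Do the two products stand apart in energy? The reaction energy in electronic energy between the separate, relaxed molecules of the two sides at ωB97M-V/def2-TZVP//B3LYP-D3(BJ)/def2-SVP in the gas phase on path 1, -62.5 kcal/mol, and that on path 2, -62.1 kcal/mol, are about the same.

The next question concerns the new bonds at each transition state, and for it by bond order is meant the Wiberg bond order in the IAO basis, at B3LYP-D3(BJ)/def2-SVP. C4-C7 has covered 45% of the way to its product bond order at the transition state of path 1, while C8-C9 has covered 9% of the way to its product bond order. Setting this pair of bonds side by side, at the transition state of path 1, C4-C7 is further along than C8-C9.

The other saddle point comes next. C4-C9 has covered 29% of the way to its product bond order at the transition state of path 2, and C8-C7 has covered 31% of the way to its product bond order. For this pair, at the transition state of path 2, C8-C7 and C4-C9 are about equally far along.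

How evenly do the two new bonds share the work on each path? The synchronicity at the transition state of path 2, 0.98, is larger than that at the transition state of path 1, 0.35.

And how far has each reaction come overall at its saddle point? The mean share of their change in bond order that the two forming bonds have made at the transition state of path 1, 27%, and that at the transition state of path 2, 30%, are about the same. The transition state is early in both paths.

A second pair of barriers comes at the end of the comparison. The barrier in electronic energy above the separated molecules at B3LYP-D3(BJ)/def2-SVP in the gas phase on path 2, 15.3 kcal/mol, is higher than that on path 1, 8.9 kcal/mol.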